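What happens to this step's barrier between two kinds of calculation, and what should I allow for on a next step of its class?

Let us begin with the groups that the drawing puts at the reacting atoms: `CC(C)(C)O/[C:1](=[CH:5]/[C:3](C)=[O:6])[CH3:4]>>CC(C)(C)O[C:1](/[CH:5]=[C:3](/C)[OH:6])=[CH2:4]`.

The step drawn here, read from left to right, is a [1,5] sigmatropic shift of hydrogen from a methyl group, cis to the carbonyl group, to the oxygen of an enone or enal, giving a dienol.

The reactant, `C[C:3](=[O:6])/[CH:5]=[C:1](\[CH3:4])OC(C)(C)C`, carries a tert-butoxy group and the methyl carbon C4 on C1, and C1 is joined by a double bond to C5, which bears one hydrogen. C5 is joined to the carbonyl carbon C3, which bears a second methyl group and the carbonyl oxygen O6. Of the three hydrogens on C4, H4 is the one that moves. In the step, H4-C4 breaks and H4-O6 forms. C4-C1 rises to a double bond, C1-C5 drops to a single bond, C5-C3 rises to a double bond, and C3-O6 drops to a single bond. The product, `[CH2:4]=[C:1](/[CH:5]=[C:3](/C)[OH:6])OC(C)(C)C`, has a hydroxyl group on C3, with O6 now bearing the former H4, and C4 is now a terminal methylene carbon.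

On geometries from B3LYP-D3(BJ)/def2-SVP throughout: electronic energies in the gas phase, with barriers from the reactant at its lowest located minimum.

-0.5 kcal/mol: by so much this step's barrier moves from B3LYP/def2-SVP, 27.0 kcal/mol, to B3LYP-D3(BJ)/def2-SVP, 26.5 kcal/mol.

In its class the 225 steps computed alike have a median move of -0.3 kcal/mol; eight of ten moves range from -0.6 kcal/mol to +0.2 kcal/mol: this step lies inside that span.

A small median move, -0.3 kcal/mol: the allowance is what to mind; take what B3LYP/def2-SVP gives for the barrier of a next step computed alike, add the class's median, and the result estimates the B3LYP-D3(BJ)/def2-SVP barrier within an allowance of 0.5 kcal/mol: the sum lay that near in eight of ten or more of the steps counted.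

This step's own barriers, 27.0 kcal/mol at B3LYP/def2-SVP and 26.5 kcal/mol at B3LYP-D3(BJ)/def2-SVP, differ by 0.5 kcal/mol; counting the median in, the sum is 26.7 kcal/mol, the distance 0.2 kcal/mol: within the allowance.

This step belongs to the 225 steps counted.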